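Start with what sits on the reacting atoms. In the alkyne `[CH:2]#[C:5]C`, C5 carries a methyl group and C2 carries only a hydrogen. In `C[B:8](Cl)[Cl:6]`, B8 carries a methyl group and two chlorines, one of them Cl6. The step as drawn, with its labels, is `C[C:5]#[CH:2].C[B:8](Cl)[Cl:6]>>C/[C:5](=[CH:2]/[B:8](C)Cl)[Cl:6]`. The step drawn here, read from left to right, is a haloboration of an alkyne, boron and the halogen adding to one side over four centres.

Two bonds form, C2-B8 and C5-Cl6, and one breaks, B8-Cl6. C2-C5 is triple on the left and double on the right. On the right-hand side, C2 holds its hydrogen and boron, C5 holds the methyl group and Cl6, and B8 holds its methyl group, its remaining chlorine and C2. Every atom of both partners ends up in the one product.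

I want a barrier with its level beside it, the way I want a yield with its conditions. How high is the barrier for this step? How much does that figure shift from level to level? How much energy does the step release?

The saddle point and the minima on both sides were optimised at B3LYP-D3(BJ)/def2-SVP. The levels B3LYP/def2-SVP, M06-2X/def2-TZVP and ωB97M-V/def2-TZVP are single points on those geometries. What follows is electronic energy at B3LYP-D3(BJ)/def2-SVP in the gas phase, with each barrier counted from the separated molecules, wherever nothing else is named.

The shifts come before the barriers. The dispersion term is the first thing to take up. At B3LYP-D3(BJ)/def2-SVP, in electronic energy, the D3(BJ) dispersion term lowers the barrier, counted from the separated molecules, by 6.3 kcal/mol. A different functional and a different basis set come next. In electronic energy in the gas phase, the change from B3LYP-D3(BJ)/def2-SVP to M06-2X/def2-TZVP//B3LYP-D3(BJ)/def2-SVP raises the barrier, counted from the separated molecules, by 5.9 kcal/mol. Then comes another functional on that basis set. In electronic energy in the gas phase, the change from B3LYP-D3(BJ)/def2-SVP to ωB97M-V/def2-TZVP//B3LYP-D3(BJ)/def2-SVP raises the barrier, counted from the separated molecules, by 3.4 kcal/mol.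

What, then, are the barriers themselves? Level after level on the same structures (the saddle point and the minima on both sides, from B3LYP-D3(BJ)/def2-SVP), the barrier in electronic energy above the separated molecules in the gas phase reads 10.9 kcal/mol at B3LYP-D3(BJ)/def2-SVP, 17.2 kcal/mol at B3LYP/def2-SVP, 16.8 kcal/mol at M06-2X/def2-TZVP and 14.3 kcal/mol at ωB97M-V/def2-TZVP.

Now the far end of the path, the separate product against the two separate partners. The calculation places the step at a -20.4 kcal/mol reaction energy in electronic energy between the separate, relaxed molecules of the two sides at B3LYP-D3(BJ)/def2-SVP in the gas phase. Beside it stands a -15.1 kcal/mol reaction energy in electronic energy between the separate, relaxed molecules of the two sides at B3LYP/def2-SVP//B3LYP-D3(BJ)/def2-SVP in the gas phase. The remaining two entries are a -16.0 kcal/mol reaction energy in electronic energy between the separate, relaxed molecules of the two sides at M06-2X/def2-TZVP//B3LYP-D3(BJ)/def2-SVP in the gas phase and a -17.0 kcal/mol reaction energy in electronic energy between the separate, relaxed molecules of the two sides at ωB97M-V/def2-TZVP//B3LYP-D3(BJ)/def2-SVP in the gas phase.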